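`[O:4]=C([C@H:2]([N:5]([c:3]1cc(F)cc[cH:8]1)[C:9](=[O:10])[CH2:1][NH:7]C1CC1)c1c(C)cccc1)NC1CCCCC1`

Look first at what flanks the carbonyl carbon C9 and the nitrogen N5. C9 carries O10 and the methylene C1, which leads to the amine nitrogen N7 with its cyclopropyl ring and its hydrogen H7. N5 carries the fluorophenyl ring through C3 and the branched carbon C2, which bears a tolyl ring and a cyclohexyl carboxamide ending in O4.

`[O:4]=C([C@H:2]([N:5]([c:3]1cc(F)cc[cH:8]1)[C:9](=[O:10])[CH2:1][NH:7]C1CC1)c1c(C)cccc1)NC1CCCCC1`

Which bond moves? It is C9-N5. No bond forms or breaks: this is a turn around the carbon-nitrogen bond in an N-aryl amide. In the starting form C3 stands on the side of O10, and in the final form C2 does. The coordinates and energies were produced by OrbMol v2 (a neural network potential).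

Given the structures, the kind of step and a remark on the starting form, and no number, the forecaster read C9-N5 as the partial double bond of a tertiary amide, weakened by the aryl ring's slight share of the nitrogen lone pair and by the crowding at nitrogen. The forecaster pictured that ring standing almost perpendicular to the amide plane, giving little conjugation but presenting its face to its neighbour. In the starting form, the reasoning ran, that face sat unfavourably against the lone pairs of O10, while the bulky C2 pressed against C1. In the final form C2 lay beside the small oxygen and the flat ring beside C1, an arrangement tertiary anilides favour, and the forecaster placed that end lower, while allowing that hydrogen bonding from H7 or the secondary amide might shift the balance. The barrier was judged to fall below that of a simple dialkyl amide, for the gas phase offered the polar ground state no stabilisation, the aryl group reduced donation from nitrogen, and crowding destabilised the higher starting minimum. At the saddle point, the forecaster argued, the lone pair had left the carbonyl, and C9-N5 had stretched almost to a single bond.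

What did the calculation give? Gas-phase electronic energy is meant, measured from the first minimum. It gives a barrier of 13.1 kcal/mol. A single starting conformer underlies the barrier. The guess for the barrier, 14.0 kcal/mol, lay 0.9 kcal/mol too high. The second minimum sits 1.5 kcal/mol below the first, which leaves a return barrier of 14.6 kcal/mol. For end minus start the forecast came to -3.0 kcal/mol, 1.5 kcal/mol too low. OrbMol v2 mimics ωB97M-V/def2-TZVPD.

What does the bond itself do? In the starting form C9-N5 is 1.38 Å, at the top of the barrier 1.44 Å, in the final form 1.38 Å. The guess of 1.44 Å for the axis at the saddle point met the computed value. C9-O10 is 1.20 Å at the top of the barrier, against 1.22 Å in the starting form and 1.22 Å in the final form. The angle sum at N5 is 359° in the starting form, about 350° at the top of the barrier and 359° in the final form. The torsion O10-C9-N5-C2 is about -175° in the starting form, 72° at the top of the barrier and about 0° in the final form. The torsion angle O10-C9-N5-C3 reads -72° at the top of the barrier, against about -5° in the starting form and about -170° in the final form. At the top of the barrier C3 and C2 straddle the carbonyl plane and lean toward O10. The departure from flat about N5-C3 reads about 85° at the top of the barrier, against about 85° in the starting form and about 90° in the final form.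

Does the rest of the molecule hold still? C9-C1 turns as well on the way: at the top of the barrier the torsion angle N5-C9-C1-N7 comes to 44°; it is about -60° in the starting form and about 70° in the final form. The distance H7···O4 is 2.4 Å in the starting form, 2.2 Å at the top of the barrier and 3.6 Å in the final form. Just one of the two paths over the top was calculated.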